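`COC(OC)[C:3](=[C:4]=[O:9])[C:6](C)=[O:2].CO[C:5]#[CH:10]>>COC(OC)[c:3]1[c:4](=[O:9])[c:5](OC)[cH:10][o:2][c:6]1C`

`C[C:6](=[O:2])[C:3](c1cccnc1)=[C:4]=[O:9].CO[C:5]#[CH:10]>>CO[c:5]1[c:4](=[O:9])[c:3](-c2cccnc2)[c:6](C)[o:2][cH:10]1`

Each of the two reactions drawn here, read from left to right, is a [4+2] cycloaddition of an alpha-oxoketene with an alkyne to a 4H-pyran-4-one.

The dimethoxymethyl member and the 3-pyridyl member share one alkyne, methoxyethyne, whose C5 bears the methoxy group and whose C10 bears a hydrogen. They also share the frame of the ketene partner: C3 is doubly bonded to C4, C4 is doubly bonded to O9, and C3 carries an acetyl group, made up of C6, its methyl group and the carbonyl oxygen O2. In both reactions two bonds form: O2-C10 joins the acetyl oxygen to the hydrogen-bearing alkyne carbon, and C4-C5 joins the ketene carbon to the methoxy-bearing alkyne carbon. No bond breaks outright. O2-C6 drops to a single bond, C3-C4 drops to a single bond, C6-C3 rises to a double bond, and the triple bond C10-C5 becomes a double bond. The one group that is changed stands on C3: in the dimethoxymethyl member it is a carbon with one hydrogen and two methoxy groups, and in the 3-pyridyl member it is a pyridine ring joined through a ring carbon beta to the nitrogen. C3 is an end of neither new bond, and it sits next to C4, an end of C4-C5. Each product holds a six-membered ring with one oxygen. Around that ring run O2, C6, C3, C4, C5 and C10; C6 keeps its methyl group, C5 its methoxy group and C10 its hydrogen, O9 stands on C4 as the ketone oxygen, and the changed group stays on C3.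

The two barriers have the same kind of zero: the separated molecules; one set of geometries, from B3LYP-D3(BJ)/def2-SVP, serves both levels; which barrier is the lower is said only for gaps over 1.0 kcal/mol; the kind of energy and the medium stay the same throughout: electronic energy, in the gas phase.

At M06-2X/def2-TZVP one finds a barrier of 29.1 kcal/mol for the dimethoxymethyl member and of 27.7 kcal/mol for the 3-pyridyl member; the gap is 1.4 kcal/mol, and the lower barrier is the 3-pyridyl member's.

At ωB97M-V/def2-TZVP, the dimethoxymethyl member has a barrier of 27.2 kcal/mol and the 3-pyridyl member one of 25.5 kcal/mol: the 3-pyridyl member has the lower barrier, by 1.7 kcal/mol.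

The barriers move by -1.9 kcal/mol for the dimethoxymethyl member and by -2.2 kcal/mol for the 3-pyridyl member between M06-2X/def2-TZVP and ωB97M-V/def2-TZVP; the gap, the 3-pyridyl member's barrier less the dimethoxymethyl member's, goes from -1.4 kcal/mol to -1.7 kcal/mol: a move of 0.3 kcal/mol.

Among 333 counted pairs that 229 reactions of the class form, by size, the median move is 0.9 kcal/mol for a barrier and 0.3 kcal/mol for a gap, and eight gaps of ten move by 0.5 kcal/mol or less; the order that is called at M06-2X/def2-TZVP, in 231 pairs, stands at ωB97M-V/def2-TZVP in 212, is turned round in none and is too close to call in 19; this pair is one of those counted.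

Where a further pair of the class comes in, carry the gap over from M06-2X/def2-TZVP to ωB97M-V/def2-TZVP unchanged and allow 0.5 kcal/mol, which covers eight cases of ten; the barriers themselves move at least twice as far: 0.9 kcal/mol in the median against 0.3 kcal/mol; what is counted is what the change of level does to a pair's gap, not the error of either level.

With 0.3 kcal/mol, the move of this pair's gap lies within the allowance of 0.5 kcal/mol; and the order stands: the lower barrier is the 3-pyridyl member's at M06-2X/def2-TZVP and at ωB97M-V/def2-TZVP.

How often such an estimate holds was counted on some computed cases of the class; for further cases it may hold less often.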